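What sits on and next to the reacting atoms of `N#CC/C=[C:6]1\[CH2:7][C:8](=O)[O:4]1>>N#CCC=[C:6]=[O:4].O=[C:8]=[CH2:7]`? C6 carries an exocyclic double bond to a carbon with one hydrogen, and that carbon bears a methylene group ending in the cyano group. C7 is a methylene carbon. C8 carries a carbonyl oxygen.

The step drawn here, read from left to right, is a [2+2] cycloreversion of a 4-alkylidene beta-lactone to two ketenes.

What is the reactant? It contains a four-membered ring. The members of that ring are O4, C6, C7 and C8, and O4 is bonded to both C6 and C8.

What stands on the product side? In `N#CCC=[C:6]=[O:4]`, C6 is doubly bonded to O4 and to the carbon with the cyano-bearing chain. In `[CH2:7]=[C:8]=O`, C7 is a terminal methylene carbon doubly bonded to C8.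

Which bonds change? C7-C6 breaks and C8-O4 breaks. C7-C8 rises to a double bond, and O4-C6 rises to a double bond. Both of these pairs are already joined in the reactant.

Each reaction energy is taken between the separate, relaxed molecules of the two sides; electronic energies in the gas phase are used throughout; only the level of the energy changes: the geometries are those of B3LYP-D3(BJ)/def2-SVP.

This step's reaction energy reads 30.1 kcal/mol at B3LYP-D3(BJ)/def2-SVP and 24.1 kcal/mol at B3LYP-D3(BJ)/def2-TZVP, a shift of -6.0 kcal/mol.

Over 54 counted steps of this class, the same change of level shifts the reaction energy by -6.3 kcal/mol in the median, by -7.4 kcal/mol to -6.0 kcal/mol in eight of ten; among those counted, this step lies at the upper end of that span.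

Given a further step of the class, the estimate of the reaction energy at B3LYP-D3(BJ)/def2-TZVP is the value at B3LYP-D3(BJ)/def2-SVP less 6.3 kcal/mol; the margin is 1.1 kcal/mol (how far the span above reaches from its median); the margin is on the shift between the two levels alone, not on how accurate either level is.

Worked on this step, 30.1 kcal/mol less 6.3 kcal/mol makes 23.8 kcal/mol, where B3LYP-D3(BJ)/def2-TZVP gives 24.1 kcal/mol; the difference, 0.3 kcal/mol, is inside the margin. This step's reaction energy is better taken from ωB97M-V/def2-TZVP, which on the same geometries gives +30.1 kcal/mol.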